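I start with what is drawn. The diene is `[CH2:7]=[CH:2][C:4](=[CH2:1])Cl`. Chlorine sits on C4, an inner carbon, and C1 and C7 are the two methylene ends. The other molecule is `[CH2:6]=[CH:8]C(=O)NC`. Its double bond runs from C6, a methylene end, to C8, and C8 carries the N-methyl amide group.

Which bonds must change? C7-C6 forms. C1-C8 forms. That closes a six-membered carbon ring, and the product is `CNC(=O)[C@H:8]1[CH2:6][CH2:7][CH:2]=[C:4](Cl)[CH2:1]1`. C7-C2 drops to a single bond, C4-C1 drops to a single bond, and C6-C8 drops to a single bond. C2-C4 rises to a double bond. The shape asked about is exo, with the amide carbonyl group s-cis to the C6-C8 double bond.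

Now the estimate from the structures alone. The forecaster reasoned that chlorine would change the diene only slightly against the parent. It thought the secondary amide should activate the alkene more weakly than an ester or an aldehyde would. The forecaster expected this arrangement to lie a bit above the best path, and it expected the diene to pay something for reaching its reactive shape. For the reaction energy, the forecaster reasoned that trading two pi bonds for two sigma bonds should release a lot of energy, and it expected lost conjugation to take back only a small part.

I fix the convention: energies are given in electronic energy at ωB97M-V/def2-TZVP//B3LYP-D3(BJ)/def2-SVP in the gas phase, unless something else is named, and a barrier is counted from the separated molecules. For the climb I get a 17.0 kcal/mol barrier in electronic energy above the separated molecules at ωB97M-V/def2-TZVP//B3LYP-D3(BJ)/def2-SVP in the gas phase. The blind forecast of 19.5 kcal/mol for the barrier in electronic energy above the separated molecules at ωB97M-V/def2-TZVP//B3LYP-D3(BJ)/def2-SVP in the gas phase lies 2.5 kcal/mol over the calculated value. For the whole step the calculation has a reaction energy in electronic energy between the separate, relaxed molecules of the two sides at ωB97M-V/def2-TZVP//B3LYP-D3(BJ)/def2-SVP in the gas phase that comes to -48.3 kcal/mol. On that side, the blind forecast of -40.0 kcal/mol for the reaction energy in electronic energy between the separate, relaxed molecules of the two sides at ωB97M-V/def2-TZVP//B3LYP-D3(BJ)/def2-SVP in the gas phase lies 8.3 kcal/mol over the calculated value.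

Same saddle point, other kinds of energy. With the zero-point term it is an 18.8 kcal/mol barrier in electronic energy with zero-point energy above the separated molecules at ωB97M-V/def2-TZVP//B3LYP-D3(BJ)/def2-SVP in the gas phase. Then comes an 18.0 kcal/mol barrier in enthalpy above the separated molecules at ωB97M-V/def2-TZVP//B3LYP-D3(BJ)/def2-SVP in the gas phase. The next kind is a 31.8 kcal/mol barrier in free energy (harmonic, 1 atm) above the separated molecules at ωB97M-V/def2-TZVP//B3LYP-D3(BJ)/def2-SVP in the gas phase. Treating the low modes differently, I find a 32.5 kcal/mol barrier in free energy (low modes after Grimme, 1 atm) above the separated molecules at ωB97M-V/def2-TZVP//B3LYP-D3(BJ)/def2-SVP in the gas phase. The standard state is the reference concentration or pressure assigned to every species, and for dissolved species it is one mole per litre. On that basis the result is a 29.9 kcal/mol barrier in free energy (harmonic, 1 M) above the separated molecules at ωB97M-V/def2-TZVP//B3LYP-D3(BJ)/def2-SVP in the gas phase. With both changes it is a 30.6 kcal/mol barrier in free energy (low modes after Grimme, 1 M) above the separated molecules at ωB97M-V/def2-TZVP//B3LYP-D3(BJ)/def2-SVP in the gas phase.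

Last, the level of theory: keeping the structures of the saddle point and of the minima on both sides as B3LYP-D3(BJ)/def2-SVP gave them, the barrier in electronic energy above the separated molecules in the gas phase is 10.7 kcal/mol at B3LYP-D3(BJ)/def2-SVP, 14.0 kcal/mol at B3LYP-D3(BJ)/def2-TZVP, 12.4 kcal/mol at M06-2X/6-31G(d), 14.6 kcal/mol at ωB97X-D/def2-SVP and 17.0 kcal/mol at ωB97M-V/def2-TZVP.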